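`C=C[C:9]#[N+:4][O-:5].CC/[CH:6]=[N:3]/C`

I start with the ring in which the bonds change: five atoms, C9, N4, O5, C6 and N3. Here is the step as drawn: `C=C[C:9]#[N+:4][O-:5].CC/[CH:6]=[N:3]/C>>C=C[C:9]1=[N:4][O:5][C@@H:6](CC)[N:3]1C`. I read the left side. C9 carries a vinyl group and is triply bonded to N4. N4 carries a formal positive charge, and O5, bonded to it, a formal negative one. In the other molecule C6 carries an ethyl group and one hydrogen and is doubly bonded to N3. N3 carries a methyl group. Now the right side. C9-N3 forms. O5-C6 forms. That makes two new bonds, and they close the ring. N3-C6 drops to a single bond. C9-N4 is drawn double on this side. N4 and O5 stay bonded, and the formal charges are gone. C6 is now a stereocentre, with one configuration drawn. The vinyl group stands on C9 on both sides. The step drawn here, read from left to right, is a 1,3-dipolar cycloaddition of a nitrile oxide to an imine.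

What do I ask now? How high is the barrier of this step? Which number do I mean by the barrier, when one saddle point can carry several? How far does that number move when the method changes and the geometries stay? How far does it move when the medium changes?

I fix the setting, unless another is named: electronic energy, ωB97M-V/def2-TZVP//B3LYP-D3(BJ)/def2-SVP, the gas phase, with a barrier measured from the separated molecules. With that, the calculation gives a 9.5 kcal/mol barrier at ωB97M-V/def2-TZVP//B3LYP-D3(BJ)/def2-SVP in the gas phase, in electronic energy, above the separated molecules. That is my reference number, and I hold on to it.

Next the method. The structures stay untouched, and only the energy evaluation changes. Keeping the structures of the saddle point and of the minima on both sides as B3LYP-D3(BJ)/def2-SVP gave them, the barrier in electronic energy above the separated molecules in the gas phase is 5.6 kcal/mol at B3LYP-D3(BJ)/def2-SVP, 8.0 kcal/mol at B3LYP-D3(BJ)/def2-TZVP, 9.6 kcal/mol at M06-2X/6-311+G(d,p), 8.9 kcal/mol at M06-2X/6-31G(d) and 9.5 kcal/mol at ωB97M-V/def2-TZVP. I compare each against the method that made the geometries. I keep the functional and change the basis set. Set against B3LYP-D3(BJ)/def2-SVP, B3LYP-D3(BJ)/def2-TZVP//B3LYP-D3(BJ)/def2-SVP raises the barrier, counted from the separated molecules, by 2.4 kcal/mol; both barriers are in electronic energy in the gas phase. Now I change the functional. Set against B3LYP-D3(BJ)/def2-SVP, M06-2X/6-31G(d)//B3LYP-D3(BJ)/def2-SVP raises the barrier, counted from the separated molecules, by 3.3 kcal/mol; both barriers are in electronic energy in the gas phase. I keep that functional and move to the other basis set. Set against B3LYP-D3(BJ)/def2-SVP, M06-2X/6-311+G(d,p)//B3LYP-D3(BJ)/def2-SVP raises the barrier, counted from the separated molecules, by 4.0 kcal/mol; both barriers are in electronic energy in the gas phase.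

The medium comes last. I go back to the method of the geometries for this. One solvent comes under two continuum models. At B3LYP-D3(BJ)/def2-SVP, in electronic energy, a conductor-like polarizable continuum model of acetonitrile in place of the gas phase raises the barrier, counted from the separated molecules, by 1.7 kcal/mol. At B3LYP-D3(BJ)/def2-SVP, in electronic energy, the SMD (solvation model based on density) continuum model of acetonitrile in place of the gas phase raises the barrier, counted from the separated molecules, by 1.7 kcal/mol. Now the second solvent, under the same two models. At B3LYP-D3(BJ)/def2-SVP, in electronic energy, a conductor-like polarizable continuum model of toluene in place of the gas phase moves the barrier, counted from the separated molecules, by 0.9 kcal/mol: the two values count as about the same. At B3LYP-D3(BJ)/def2-SVP, in electronic energy, the SMD (solvation model based on density) continuum model of toluene in place of the gas phase raises the barrier, counted from the separated molecules, by 1.4 kcal/mol.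

That leaves the end of the path. The step has a -30.9 kcal/mol reaction energy at B3LYP-D3(BJ)/def2-SVP in the gas phase, in electronic energy, between the minima at the two ends of the path. The path has a -38.9 kcal/mol reaction energy at ωB97M-V/def2-TZVP//B3LYP-D3(BJ)/def2-SVP in the gas phase, in electronic energy, between the minima at the two ends of the path.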